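Student: Which bonds have to break and which have to form in `c1ccc([C@@H:8]2[CH:7]=[C:3](c3ccco3)[CH2:2][N:5]=[N:1]2)cc1>>c1ccc(/[CH:8]=[CH:7]/[C:3](c2ccco2)=[CH2:2])cc1.[N:5]#[N:1]`, and what stands on the atoms involved?

Tutor: C2-N5 and C8-N1 are the two bonds that break. As drawn, from left to right, this step is a retro-Diels-Alder loss of dinitrogen from a 3,6-dihydropyridazine to a diene. Take the left side of the arrow. The reactant is a ring of six atoms, four carbons and two nitrogens. N1 and N5 stand next to each other, joined by a double bond. N5 is bonded to C2, a methylene carbon with two hydrogens. C2 is bonded to C3, C3 is double-bonded to C7, C7 is bonded to C8, and C8 is bonded back to N1. C3 carries a furan ring, attached through the furan carbon next to its oxygen. C7 carries one hydrogen. C8 carries one hydrogen and a phenyl ring, and it is a stereocentre as drawn. The right side of the arrow holds two molecules. N1 and N5 leave as dinitrogen, and N1-N5 rises to a triple bond. C2, C3, C7 and C8 form an open chain, the diene, with its methylene end at C2 and its phenyl end at C8. No bond forms between atoms that stood apart in the reactant. C2-C3 rises to a double bond, C7-C8 rises to a double bond, and C3-C7 drops to a single bond. The double bond at C7-C8 is drawn trans, and C8 is a stereocentre no longer.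

Only the level of the energy changes: the geometries are those of B3LYP-D3(BJ)/def2-SVP; reaction energies are differences between the separate, relaxed molecules of the two sides; all energies are electronic energies in the gas phase. From M06-2X/def2-TZVP to ωB97M-V/def2-TZVP this step's reaction energy goes from -38.5 kcal/mol to -36.7 kcal/mol; that is a shift of +1.8 kcal/mol. For this class (345 counted steps), the median shift is +1.1 kcal/mol and eight of ten fall between +0.6 kcal/mol and +1.8 kcal/mol; this step, one of those counted, lies at the upper end of that span. For a further step of this class, the estimate of the reaction energy at ωB97M-V/def2-TZVP is the value at M06-2X/def2-TZVP plus 1.1 kcal/mol, give or take 0.7 kcal/mol, that span's farthest reach from its median; it is the shift's spread that the margin measures: how near either level comes to the true value is another matter. Worked on this step, -38.5 kcal/mol plus 1.1 kcal/mol makes -37.4 kcal/mol, against -36.7 kcal/mol at ωB97M-V/def2-TZVP, a gap of 0.7 kcal/mol, inside the margin.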